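In `[CH3:5][B:1]1OCCO1`, boron B1 carries the methyl carbon C5 and two ring oxygens. The partner is a carboxylic acid, `[O:7]=[C:6]([OH:8])C1CC1` in one member and `[O:7]=[C:6]([OH:8])c1c(F)c(F)c(F)c(F)c1F` in the other. In both acids C6 bears O7, doubly bonded, and O8, which holds H8. The one change is the group on C6, cyclopropyl or pentafluorophenyl. That group sits directly on the carbon bonded to both reacting oxygens.

The reaction as drawn, here for the cyclopropyl member, is `C1CO[B:1]([CH3:5])O1.C1CC1[C:6](=[O:7])[OH:8]>>[CH4:5].C1CO[B:1]([O:7][C:6](C2CC2)=[O:8])O1`. B1-O7 and C5-H8 form, while B1-C5 and H8-O8 break. The six atoms B1, O7, C6, O8, H8 and C5 make up the ring of the transition state.

What should the group on C6 do to the barrier? The forecaster reasoned that the pentafluorophenyl group would draw electrons from the acid and make H8 easier to hand over to C5. The forecaster argued that the same pull would make O7 a weaker donor toward B1. The forecaster judged that the transfer of the proton to methyl would be the demanding part, and that the acidity should outweigh the weaker coordination at boron. The forecaster concluded that the pentafluorophenyl member would have the lower barrier, and it guessed a figure for the gap between the two.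

The setting, unless another is named: electronic energy, ωB97M-V/def2-TZVP//B3LYP-D3(BJ)/def2-SVP, the gas phase, with a barrier measured from the separated molecules. On the direction of the effect, the blind forecast that the pentafluorophenyl member would have the lower barrier does not hold: the barrier in electronic energy above the separated molecules at ωB97M-V/def2-TZVP//B3LYP-D3(BJ)/def2-SVP in the gas phase for the pentafluorophenyl member, 27.2 kcal/mol, is higher than that for the cyclopropyl member, 25.2 kcal/mol. In the calculation, the barrier in electronic energy above the separated molecules at ωB97M-V/def2-TZVP//B3LYP-D3(BJ)/def2-SVP in the gas phase of the pentafluorophenyl member lies 2.0 kcal/mol above that of the cyclopropyl member. The blind forecast of 3.0 kcal/mol for the gap by which the pentafluorophenyl member would lie below the other, both barriers taken in electronic energy above the separated molecules at ωB97M-V/def2-TZVP//B3LYP-D3(BJ)/def2-SVP in the gas phase, came out 5.0 kcal/mol too large.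

How does each transition state look, bond by bond? By bond order is meant the Wiberg bond order in the IAO basis, by charge the IAO charge, at B3LYP-D3(BJ)/def2-SVP. The transition state is central in both members.

Begin at O7, the oxygen on C6 that meets boron, and set B1-O7 beside H8-O8, the bond at the other oxygen. B1-O7 is further along than H8-O8 at the transition state of the cyclopropyl member, and at the transition state of the pentafluorophenyl member, B1-O7 is further along than H8-O8.

Now set B1-O7 beside the two bonds at the methyl carbon. B1-O7 is further along than B1-C5 at the transition state of the cyclopropyl member, and at the transition state of the cyclopropyl member, C5-H8 is less advanced than B1-O7. At the transition state of the pentafluorophenyl member, B1-C5 is less advanced than B1-O7, and at the transition state of the pentafluorophenyl member, C5-H8 is less advanced than B1-O7. At C5 itself, B1-C5 and C5-H8 are about equally far along at the transition state of the cyclopropyl member, and B1-C5 and C5-H8 are about equally far along at the transition state of the pentafluorophenyl member.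

What charge does the oxygen meeting boron carry? The optimised structures have O7 with a charge of -0.37 e at the transition state of the cyclopropyl member and O7 with a charge of -0.35 e at the transition state of the pentafluorophenyl member. As for the remaining measures, the two members are about the same in the mean share of their change in bond order that the four forming and breaking bonds have made, the charge on B1, the charge on C5, the charge on H8, the charge on O8 and the synchronicity, all at the transition state.

Where does the step end? At the close of the path, the reaction energy in electronic energy between the separate, relaxed molecules of the two sides at ωB97M-V/def2-TZVP//B3LYP-D3(BJ)/def2-SVP in the gas phase for the cyclopropyl member, -18.5 kcal/mol, and that for the pentafluorophenyl member, -19.3 kcal/mol, are about the same.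

Back at the barriers, the barrier in electronic energy above the separated molecules at B3LYP-D3(BJ)/def2-SVP in the gas phase for the pentafluorophenyl member, 23.0 kcal/mol, is higher than that for the cyclopropyl member, 21.0 kcal/mol.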